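At the reactant end of the path lies an open chain, and the whole step is drawn as `CC(C)/[C:3](=[CH:8]\COC[CH:1]=[CH2:9])[CH:5]=[CH2:4]>>CC(C)[C:3]1=[CH:5][CH2:4][CH2:9][C@@H:1]2COC[C@@H:8]21`. The step drawn here, read from left to right, is an intramolecular Diels-Alder reaction. The reactant as drawn contains no ring. C3 carries the isopropyl group, is double-bonded to C8 and is singly bonded to C5, and C5 is double-bonded to C4. The atoms C8, C3, C5 and C4 thus make up a chain of two carbon-carbon double bonds joined by a single bond. From C8 a tether runs through a methylene group, an oxygen atom and a second methylene group to C1, and C1 is double-bonded to the terminal carbon C9.

Reading across the arrow, two bonds form: the new bond C8-C1 and the new bond C4-C9. C8-C3 drops to a single bond. C5-C4 drops to a single bond. C1-C9 drops to a single bond. C3-C5 rises to a double bond. The isopropyl group, the oxygen atom and both methylene groups of the tether are drawn alike on both sides. The product as drawn holds a six-membered carbocycle fused to a five-membered ring that contains the oxygen atom. The atoms C8, C3, C5, C4, C9 and C1 make up the carbocycle, and the tether with C8-C1 makes up the ring with oxygen.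

Two conventions apply to all that comes. Unless something else is named, an energy here is an electronic energy at B3LYP-D3(BJ)/def2-SVP in the gas phase and a barrier is counted from the minimum at the reactant end of the path. Bond orders are Wiberg bond orders in the IAO basis and charges are IAO charges.

Where along the path does the transition state lie? The transition state comes at 48% of the stretch of the path in which the bonds change. The distances to read there are those of C8-C1 and C4-C9. 48% into the stretch of the path in which the bonds change, the electronic energy at B3LYP-D3(BJ)/def2-SVP in the gas phase stands at 18.8 kcal/mol above the minimum at the reactant end of the path; C8-C1 is 2.26 Å long (bond order 0.30), C4-C9 is 2.29 Å long (0.34). At this saddle point the rings meet at C8-C1, and the calculation has the ring fusion cis.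

How high is the barrier? The step has a barrier of 18.8 kcal/mol above the minimum at the reactant end of the path, in electronic energy at B3LYP-D3(BJ)/def2-SVP in the gas phase, and beside it stands a barrier of 23.8 kcal/mol above the minimum at the reactant end of the path, in electronic energy at ωB97M-V/def2-TZVP//B3LYP-D3(BJ)/def2-SVP in the gas phase.

Has either forming bond come further at the transition state? At the transition state, C4-C9 and C8-C1 are about equally far along. How much of their change in bond order have they made by then? The two forming bonds have made 33% of their change in bond order at the transition state, on average: by that measure (under 40% early, over 60% late) it is early; where it lies on the way, in per cent of the stretch, is another measure. Do C8-C1 and C4-C9 change together or one after the other across the stretch? Along the path C4-C9 and C8-C1 change together. The path runs in one stage.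

The same two bonds, C8-C1 and C4-C9, are the ones to read next. 75% into the stretch of the path in which the bonds change, the electronic energy at B3LYP-D3(BJ)/def2-SVP in the gas phase stands at 4.2 kcal/mol above the minimum at the reactant end of the path; C8-C1 is 1.97 Å long (bond order 0.71), C4-C9 is 1.95 Å long (0.79).

From the point at 75% of that stretch the energy has 41.3 kcal/mol yet to fall to the minimum at the product end of the path. The step as a whole carries a -37.1 kcal/mol reaction energy between the minima at the two ends of the path, in electronic energy at B3LYP-D3(BJ)/def2-SVP in the gas phase.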